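In the reactant `Fc1c(F)c(F)c([C@@H:8]2[CH:7]=[CH:3][CH:2]=[CH:6]C2)c(F)c1F` a six-membered carbon ring carries a pentafluorophenyl group on C8, a saturated carbon that also bears the hydrogen H8. C8 is joined to C7, and the chain runs on through C3 and C2 to C6, with double bonds drawn between C7 and C3 and between C2 and C6. A methylene group links C6 back to C8. To reach the product `Fc1c(F)c(F)c([C:8]2=[CH:7][CH:3]=[CH:2][CH2:6]C2)c(F)c1F`, H8-C8 breaks and H8-C6 forms. C8-C7 rises to a double bond and C7-C3 drops to a single bond. C3-C2 rises to a double bond and C2-C6 drops to a single bond. C8 ends as a trigonal carbon that still holds the aryl group, and C6 becomes a saturated ring member.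

From the structures alone, the forecaster reasoned that a hydrogen shift of this type in a cyclohexadiene ring would be costly, since the hydrogen would have to be partly detached in one event. The forecaster argued that the bond to H8 should be weakened by its allylic and benzylic position, and that the fluorinated ring could take up negative charge building on the carbon framework. A barrier somewhat below that of the bare ring was therefore expected. For the reaction energy, the forecaster thought that the aryl group on a trigonal C8 would become conjugated with the diene, so that the step should release some energy.

The convention comes before any energy: what follows is electronic energy at ωB97M-V/def2-TZVP on geometries from B3LYP-D3(BJ)/def2-SVP in the gas phase wherever nothing else is named, with each barrier counted from the reactant at its lowest located minimum. For the hydrogen transfer the calculation finds a barrier of 42.3 kcal/mol in electronic energy above the reactant at its lowest located minimum at ωB97M-V/def2-TZVP//B3LYP-D3(BJ)/def2-SVP in the gas phase. The blind forecast of 35.0 kcal/mol for the barrier in electronic energy above the reactant at its lowest located minimum at ωB97M-V/def2-TZVP//B3LYP-D3(BJ)/def2-SVP in the gas phase lies 7.3 kcal/mol under the calculated value. The two sides of the step are separated by a -2.2 kcal/mol reaction energy in electronic energy between the separate, relaxed molecules of the two sides at ωB97M-V/def2-TZVP//B3LYP-D3(BJ)/def2-SVP in the gas phase. On this second quantity, the blind forecast of -4.0 kcal/mol for the reaction energy in electronic energy between the separate, relaxed molecules of the two sides at ωB97M-V/def2-TZVP//B3LYP-D3(BJ)/def2-SVP in the gas phase lies 1.8 kcal/mol under the calculated value and counts as a hit.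

The same saddle point carries other numbers once the kind of energy changes. Adding the vibrational ground-state term yields a barrier of 38.8 kcal/mol in electronic energy with zero-point energy above the reactant at its lowest located minimum at ωB97M-V/def2-TZVP//B3LYP-D3(BJ)/def2-SVP in the gas phase. The thermal terms lead to a barrier of 38.5 kcal/mol in enthalpy above the reactant at its lowest located minimum at ωB97M-V/def2-TZVP//B3LYP-D3(BJ)/def2-SVP in the gas phase. With the entropy included, the result is a barrier of 39.2 kcal/mol in free energy (harmonic, 1 atm) above the reactant at its lowest located minimum at ωB97M-V/def2-TZVP//B3LYP-D3(BJ)/def2-SVP in the gas phase. In the treatment of low modes after Grimme, the entropy of each vibration lies between that of a harmonic oscillator and that of a free rotor, closer to the rotor the softer the vibration, while zero-point energy and enthalpy stay harmonic. That treatment gives a barrier of 39.0 kcal/mol in free energy (low modes after Grimme, 1 atm) above the reactant at its lowest located minimum at ωB97M-V/def2-TZVP//B3LYP-D3(BJ)/def2-SVP in the gas phase. At the other standard state the corresponding value is a barrier of 39.0 kcal/mol in free energy (low modes after Grimme, 1 M) above the reactant at its lowest located minimum at ωB97M-V/def2-TZVP//B3LYP-D3(BJ)/def2-SVP in the gas phase.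

The level of theory is the remaining variable: keeping the structures of the saddle point and of the minima on both sides as B3LYP-D3(BJ)/def2-SVP gave them, the barrier in electronic energy above the reactant at its lowest located minimum in the gas phase is 39.9 kcal/mol at B3LYP-D3(BJ)/def2-SVP, 38.1 kcal/mol at PBE0-D3(BJ)/def2-SVP, 42.1 kcal/mol at ωB97X-D/def2-SVP and 42.3 kcal/mol at ωB97M-V/def2-TZVP. Against the level of the geometry, going from B3LYP-D3(BJ)/def2-SVP to PBE0-D3(BJ)/def2-SVP//B3LYP-D3(BJ)/def2-SVP, in electronic energy in the gas phase, lowers the barrier, counted from the reactant at its lowest located minimum, by 1.9 kcal/mol. In turn, going from B3LYP-D3(BJ)/def2-SVP to ωB97X-D/def2-SVP//B3LYP-D3(BJ)/def2-SVP, in electronic energy in the gas phase, raises the barrier, counted from the reactant at its lowest located minimum, by 2.1 kcal/mol.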